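On seeing the two structures, the forecaster pictured a ring-forming addition in which both new carbon-carbon bonds would close in the same step. The forecaster reasoned that the methylthio group should push up the filled orbital of the furan, and it reasoned that the two cyano groups should pull down the empty orbital of the alkene. A low barrier was therefore expected. The forecaster thought that the orientation under study would be the weaker electronic pairing, so the barrier was expected to stay somewhat above the lowest it could be. The two new bonds should be unequal, in the forecaster's view. The carbon bearing the two cyano groups was expected to be harder to approach, so its bond should trail. The free methylene end was expected to reach the sulfur-bearing carbon more easily. Because the forecaster assumed a strong release of energy and a low barrier, it concluded that the transition state would lie close to the reactants, with both new bonds still long.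

What has to be known before any of this can be checked? To begin with, who is who: partner A is `CS[c:4]1[cH:2][cH:1][cH:3]o1`, which bears C1, C2, C3 and C4, and partner B is `[CH2:8]=[C:6](C#N)C#N`, which bears C6 and C8. In the drawn structures C4 carries the methylthio group and C6 carries both cyano groups, while C8 is the methylene carbon. C4-C8 forms and C3-C6 forms, and the reacting atoms make a ring of six atoms at the transition state.

How close have the methylene carbon and the sulfur-bearing carbon come at the saddle point? The optimised structure has C4-C8 measuring 1.86 Å at the transition state. The forecast of 2.15 Å for C4-C8 was 0.29 Å too long. And what of the other contact, at the carbon with the cyano groups? There the geometry shows C3-C6 measuring 2.52 Å. For this second distance, the forecast of 2.35 Å for C3-C6 was 0.17 Å too short.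

Distances alone do not say how much bonding there is, so a definition is needed: the bond orders are of Wiberg's kind, in the IAO basis, at B3LYP-D3(BJ)/def2-SVP. By that yardstick, the bond order of C4-C8 at the transition state, 0.59, is larger than that of C3-C6, 0.21. How much of the way is that for each bond? In the calculation, C4-C8 has made 62% of its change in bond order at the transition state, whereas C3-C6 has made 24% of its change in bond order. A single figure for the pair is also available: on average the two forming bonds stand at 43% of their change in bond order. Regarding the place of the saddle point between the two ends, the blind forecast that the transition state would be early does not hold: this is a central transition state.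

Which orbitals meet can be asked as well. On the frontier energies, the gap from the HOMO of partner B to the LUMO of partner A at B3LYP-D3(BJ)/def2-SVP, 8.3 eV, is larger than the gap from the HOMO of partner A to the LUMO of partner B at B3LYP-D3(BJ)/def2-SVP, 3.0 eV.

What remains is the height of the climb, and a height means nothing until its convention is fixed: barriers are counted from the separated molecules; unless something else is named they are given in electronic energy with zero-point energy, in the gas phase, at PBE0-D3(BJ)/def2-TZVP//B3LYP-D3(BJ)/def2-SVP. How much does the answer depend on the method chosen? Across the methods tried, the barrier in electronic energy with zero-point energy above the separated molecules in the gas phase, always with the saddle point and the minima on both sides as optimised at B3LYP-D3(BJ)/def2-SVP, comes to 9.6 kcal/mol at B3LYP-D3(BJ)/def2-SVP, 6.0 kcal/mol at PBE0-D3(BJ)/def2-SVP, 13.9 kcal/mol at ωB97M-V/def2-TZVP, 15.6 kcal/mol at ωB97X-D/def2-TZVP and 8.7 kcal/mol at PBE0-D3(BJ)/def2-TZVP. On the height, the blind forecast of 11.0 kcal/mol for the barrier in electronic energy with zero-point energy above the separated molecules at PBE0-D3(BJ)/def2-TZVP//B3LYP-D3(BJ)/def2-SVP in the gas phase was 2.3 kcal/mol too high.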